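`O=[C:2]=[CH:8]Br.FC(F)(F)c1cccc([CH:6]=[O:7])c1>>O=[C:2]1[C@H:8](Br)[C@@H:6](c2cccc(C(F)(F)F)c2)[O:7]1`

`O=[C:2]=[CH:8]Br.Clc1ccccc1[CH:6]=[O:7]>>O=[C:2]1[C@H:8](Br)[C@@H:6](c2ccccc2Cl)[O:7]1`

The two reactions shown share their class: either one, taken from left to right as drawn, is a [2+2] cycloaddition of a ketene with a carbonyl compound to a beta-lactone.

A single group separates the two reactions: the aromatic ring on C6 is 3-(trifluoromethyl)phenyl in the 3-(trifluoromethyl)phenyl member and 2-chlorophenyl in the 2-chlorophenyl member. The left-hand side of each reaction holds two separate molecules. One is the same in both members, a ketene in which C2 carries a doubly bonded oxygen and is doubly bonded to C8, and C8 carries bromine and hydrogen. The other is an aromatic aldehyde whose carbonyl group is C6 doubly bonded to O7. The right-hand side of each reaction is one molecule, a beta-lactone with a four-membered ring. That ring runs from C2 through C8, C6 and O7 back to C2. Two new bonds stand in it, C8-C6 and C2-O7. C8-C2 drops to a single bond, and C6-O7 drops to a single bond; each of these pairs of atoms stays joined. C6 and C8 are stereocentres on the right-hand side as drawn. The changed group is attached to C6 on both sides, on the left as the substituent of the aldehyde and on the right as a substituent of the lactone ring, and it sits directly on an atom whose bonds change. Within that group, the trifluoromethyl substituent stands two ring bonds from the carbon bonded to C6, in the meta position, and the chlorine stands one ring bond from it, in the ortho position.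

Only the level changes; the reaction energies stay electronic and in the gas phase; lower means more negative or less positive, and a lower member is named only where the two differ by more than 1.0 kcal/mol; reactants and products keep the structures optimised at B3LYP-D3(BJ)/def2-SVP, at whichever level their energy is computed; for both members the reaction energy is taken between the separate, relaxed molecules of the two sides, right-hand side less left-hand side.

At B3LYP-D3(BJ)/def2-SVP the reaction energy of the 3-(trifluoromethyl)phenyl member is -31.7 kcal/mol and that of the 2-chlorophenyl member -33.8 kcal/mol; the 2-chlorophenyl member's reaction energy is the lower of the two, by 2.1 kcal/mol.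

At ωB97M-V/def2-TZVP, -33.3 kcal/mol is computed as the reaction energy of the 3-(trifluoromethyl)phenyl member, -35.7 kcal/mol as that of the 2-chlorophenyl member; the two differ by 2.4 kcal/mol, with the 2-chlorophenyl member the lower.

The difference, the 2-chlorophenyl member's reaction energy less the 3-(trifluoromethyl)phenyl member's, is what a formal exchange would cost or give: the 2-chlorophenyl member's reaction forwards together with the 3-(trifluoromethyl)phenyl member's backwards.

The step from B3LYP-D3(BJ)/def2-SVP to ωB97M-V/def2-TZVP changes the reaction energy of the 3-(trifluoromethyl)phenyl member by -1.6 kcal/mol and that of the 2-chlorophenyl member by -1.9 kcal/mol; the difference was -2.1 kcal/mol and becomes -2.4 kcal/mol: a change of 0.3 kcal/mol.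

The count for this class covers 461 pairs built from 357 reactions: 0.4 kcal/mol is the median size of a difference's change, 0.8 kcal/mol that of a reaction energy's shift; in eight pairs out of ten the change is 0.9 kcal/mol or less; 393 pairs can be ranked at B3LYP-D3(BJ)/def2-SVP, and at ωB97M-V/def2-TZVP the ranking is unchanged in 382, reversed in none and lost, as too close, in 11; this pair is part of that count.

Given a further pair from this class, estimate the difference at ωB97M-V/def2-TZVP by the one at B3LYP-D3(BJ)/def2-SVP; eight times out of ten the two lie within 0.9 kcal/mol; of the 393 ranked pairs the ranking survives in 382; one reaction energy alone shifts by 0.8 kcal/mol in the median, at least double the 0.4 kcal/mol of a difference; the 0.9 kcal/mol reflects how the differences scatter, not how accurate either level is.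

Carried over unchanged, this pair's difference would be off by 0.3 kcal/mol, within the 0.9 kcal/mol allowed; at B3LYP-D3(BJ)/def2-SVP as at ωB97M-V/def2-TZVP, the lower reaction energy belongs to the 2-chlorophenyl member.

How often such an estimate holds was counted on some computed cases of the class; for further cases it may hold less often.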